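Look at what sits on the reacting atoms in `C[c:2]1[n:7][n:9][cH:3][n:6][n:5]1.C[C:1](C=O)=[CH2:4]>>C[C@:2]12[N:7]=[N:9][C@H:3]([N:6]=[N:5]1)[CH2:4][C@:1]2(C)C=O`. On the left you have a six-membered ring of two carbons and four nitrogens, a tetrazine. C2 and C3 are linked through two nitrogen-nitrogen units, N5-N6 on one side and N7-N9 on the other. C2 carries a methyl group and C3 carries a hydrogen. What about the other partner? It is an alkene with its double bond between C1 and C4: C1 bears a methyl group and a formyl group, and C4 is a methylene end with two hydrogens. So one end of the alkene has two substituents and the other end has none.

Which atoms meet? The product tells you: C2 is now bonded to C1, and C3 to C4. The ring carbon with the methyl group meets the alkene carbon with the two substituents, and the ring carbon with the hydrogen meets the methylene end. How many bonds form? Two, C2-C1 and C3-C4. And which bonds break? As drawn, none: both nitrogen-nitrogen units stay in the product, and no nitrogen leaves.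

What does the product look like? It is a bicyclic cage with C2 and C3 as bridgeheads, joined by three bridges of two atoms each: N5 and N6, N7 and N9, C1 and C4. Every ring in it has six members. C2 ends up with four neighbours other than hydrogen, the methyl carbon, N5, N7 and C1, and C1 also has four, the methyl carbon, the formyl carbon, C2 and C4. So the new bond C2-C1 joins two carbons that carry no hydrogen. How high is the barrier to this step?

Each number in a solvent rests on single points at the gas-phase geometries, in electronic energy at B3LYP-D3(BJ)/def2-SVP, and is set against the gas phase; the barrier is counted from the complex of the two partners; up to 0.5 kcal/mol counts as about the same. The calculation gives a barrier of 18.3 kcal/mol in the gas phase. At the saddle point, C2-C1 and C3-C4 are the two bonds in the making. With the conductor-like model, acetonitrile lowers the barrier by 1.4 kcal/mol; toluene lowers it by 0.8 kcal/mol. The formyl group on C1 keeps all its bonds in this step. With SMD, acetonitrile lowers the barrier by 0.8 kcal/mol; toluene raises it by 0.6 kcal/mol. The methyl group on C2 keeps its bond as well. The two continuum models part most for toluene: SMD gives a barrier 1.4 kcal/mol higher than the conductor-like model. The charges are IAO charges. The labelled atoms are the ring carbons C2 and C3, the ring nitrogens N5, N6, N7 and N9, and the alkene carbons C1 and C4; at them C2-C1 and C3-C4 form, each of C2-N5, C2-N7, N6-C3 and N9-C3 drops to a single bond, each of N5-N6 and N7-N9 rises to a double bond, and C1-C4 drops to a single bond. The labelled atoms bear about as much charge, whatever its sign, at the transition state as at the reactant end of the path. In every 100 steps computed alike whose labelled atoms bear about as much charge, signs aside, at the transition state, acetonitrile in the conductor-like model lowers the barrier in 51, raises it in 16 and leaves it about the same in 33: this step belongs to the 51 with the lower barrier; in SMD acetonitrile lowers this step's barrier.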